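`O=[N+]([O-])c1cccc([C@H:5]([CH:7]=[CH2:6])[S:1][C:4]#[N:9])c1`

What does one group on C5 do to the barrier of this shift from thiocyanate to isothiocyanate?

I start with the drawings. The 3-nitrophenyl member runs `O=[N+]([O-])c1cccc([C@H:5]([CH:7]=[CH2:6])[S:1][C:4]#[N:9])c1>>O=[N+]([O-])c1cccc(/[CH:5]=[CH:7]/[CH2:6][N:9]=[C:4]=[S:1])c1`. The cyclopentyl member runs `C1CCC([C@@H:5]([CH:7]=[CH2:6])[S:1][C:4]#[N:9])C1>>C1CCC(/[CH:5]=[CH:7]/[CH2:6][N:9]=[C:4]=[S:1])C1`.

I read the bonds now. C5 carries S1, C7 and the varied group. S1 carries C4, and C4 ends in N9. C7 is double-bonded to C6. In the product, N9 is joined to C6 and S1 has left C5. So N9-C6 forms and S1-C5 breaks. C5-C7 rises to a double bond. C7-C6 drops to a single bond. C4-S1 rises to a double bond. N9-C4 goes from triple to double. I walk round the reacting atoms: S1, C4, N9, C6, C7, C5. They form a ring of six atoms at the transition state.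

Now the change. The reacting atoms are drawn alike in both members. Only the group on C5 differs: a benzene ring bearing a nitro group in the 3-nitrophenyl member, a five-membered carbon ring in the cyclopentyl member. C5 loses a bond in this step. The group therefore sits directly on a reacting atom.

I have my questions. Does the barrier move? Does S1-C5, right beside the group, look different at the transition state? Where does N9-C6, at the other end of the ring, stand? Where does the step end?

The barrier comes first, and I need a convention for it: energies are given in electronic energy at ωB97M-V/def2-TZVP//B3LYP-D3(BJ)/def2-SVP in the gas phase, unless something else is named, and a barrier is counted from the reactant at its lowest located minimum. In the calculation, going from the cyclopentyl member to the 3-nitrophenyl member lowers the barrier in electronic energy above the reactant at its lowest located minimum at ωB97M-V/def2-TZVP//B3LYP-D3(BJ)/def2-SVP in the gas phase by 1.9 kcal/mol, from 24.8 kcal/mol to 22.9 kcal/mol.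

On to the geometry. The optimised structures show 2.25 Å for N9-C6 and 2.65 Å for S1-C5 at the transition state of the 3-nitrophenyl member, and then 2.18 Å for N9-C6 and 2.66 Å for S1-C5 at the transition state of the cyclopentyl member.

I want progress as well as distance. For that, the bond orders are of Wiberg's kind, in the IAO basis, at B3LYP-D3(BJ)/def2-SVP. Setting the members side by side, I find that the two members are about the same in the S1-C5 distance, the share of its change in bond order that N9-C6 has made and the share of its change in bond order that S1-C5 has made, all at the transition state.

Which bond has gone further within each member? S1-C5 is further along than N9-C6 at the transition state of the 3-nitrophenyl member. At the transition state of the cyclopentyl member, N9-C6 is less advanced than S1-C5.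

And where on the path do these structures stand? I take the computed answer: the transition state is central in both members.

Next I look at where the step ends. In the calculation, the reaction energy in electronic energy between the reactant and the product, each at its lowest located minimum at ωB97M-V/def2-TZVP//B3LYP-D3(BJ)/def2-SVP in the gas phase for the cyclopentyl member, -4.4 kcal/mol, is higher than that for the 3-nitrophenyl member, -8.4 kcal/mol.

I come back to N9-C6, the new bond. N9-C6 at the transition state of the cyclopentyl member, 2.18 Å, is shorter than that bond at the transition state of the 3-nitrophenyl member, 2.25 Å.

And the N9-C6 distance at the transition state, beside the barrier?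

In this pair the lower barrier in electronic energy above the reactant at its lowest located minimum at ωB97M-V/def2-TZVP//B3LYP-D3(BJ)/def2-SVP in the gas phase goes with the longer N9-C6 distance at the transition state.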